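Which bonds change in `C/[N+:1]([CH2-:9])=[CH:5]/[C:2](C)=O.CO/[CH:4]=[CH:3]/C>>CO[C@@H:4]1[C@H:5]([C:2](C)=O)[N:1](C)[CH2:9][C@H:3]1C`, and what barrier does the calculation give for this step?

Two bonds have to be made, C5-C4 and C9-C3, and C4-C3 and N1-C5 each drop to a single bond. As drawn, from left to right, this step is a 1,3-dipolar cycloaddition of an azomethine ylide to an alkene.

In the ylide, N1 carries a methyl group and a formal positive charge, and it is joined to C5 by a double bond and to C9 by a single bond. C9 is a methylene end with the formal negative charge. C5 bears one hydrogen and an acetyl group, attached through its carbonyl carbon C2. The alkene has its double bond between C4 and C3, with the two substituents drawn trans: C4 bears a methoxy group and one hydrogen, C3 a methyl group and one hydrogen. The product has a new saturated five-membered ring of N1, C5, C4, C3 and C9, and it has no formal charges. On that ring, C5 bears the acetyl group, C4 the methoxy group, C3 the methyl group and N1 its methyl group, while C9 is a ring methylene.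

Barriers from the separated molecules, in electronic energy, in the gas phase, on geometries optimised at B3LYP-D3(BJ)/def2-SVP. The path computed for this step runs through the endo saddle point, though the exo one is lower in energy. Endo and exo go by the alkene's methyl group here, and not by its ether group. 13.8 kcal/mol at B3LYP/def2-SVP, 3.0 kcal/mol at B3LYP-D3(BJ)/def2-SVP: this step's barrier moves by -10.8 kcal/mol between the two. The median move among 170 steps of its class computed alike is -9.2 kcal/mol; eight of ten moves range from -10.6 kcal/mol to -7.5 kcal/mol: this step lies under the lower end of that span. For a next step computed alike expect the barrier at B3LYP-D3(BJ)/def2-SVP within 1.7 kcal/mol of its barrier at B3LYP/def2-SVP plus the class's median: in the class itself that held for eight of ten or more of the steps. Left as it stands, this step's 13.8 kcal/mol at B3LYP/def2-SVP lies 10.8 kcal/mol from its barrier at B3LYP-D3(BJ)/def2-SVP; once the median is added the distance is 1.6 kcal/mol (the sum: 4.6 kcal/mol): within the allowance; the allowance is the greater distance from the median to an end of the span, so a step past the end nearer the median may still lie within it. This step is itself among the 170 steps counted.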